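`N#C[C:4]1=[C:10](c2cccc(F)c2)[O:1][C:2](=[O:8])[C:5]1=[O:3]>>N#C[C:4]([C:10](c1cccc(F)c1)=[O:1])=[C:5]=[O:3].[C-:2]#[O+:8]`

`CCC[C:10]1=[C:4](C#N)[C:5](=[O:3])[C:2](=[O:8])[O:1]1>>CCC[C:10]([C:4](C#N)=[C:5]=[O:3])=[O:1].[C-:2]#[O+:8]`

One class holds both reactions shown: taken from left to right as drawn, either one is a loss of carbon monoxide from a furan-2,3-dione to an alpha-oxoketene.

The single change between the two structures is the group on C10: a 3-fluorophenyl group in the 3-fluorophenyl member, a propyl group in the propyl member. On the left-hand side of each member stands one molecule, a furan-2,3-dione with a five-membered ring. That ring runs from O1 through C2, C5, C4 and C10 back to O1, with a double bond between C4 and C10, and with O8 on C2 and O3 on C5 as carbonyl oxygens. On the right-hand side stand two molecules: the alpha-oxoketene, an open chain in which C10 carries O1 and C4 carries C5, and carbon monoxide, made up of C2 and O8. The bonds concerned are the same in both members. O1-C2 and C2-C5 are gone, so the ring is open. No pair of atoms is newly joined; what the right-hand side has in addition are multiple bonds between atoms linked on the left-hand side too. O1-C10 rises to a double bond, C5-C4 rises to a double bond, and C2-O8 rises to a triple bond, while C4-C10 drops to a single bond. The changed group sits on C10 on both sides: on the left on a ring carbon, on the right on the carbonyl carbon of the alpha-oxoketene. C10 is itself an atom whose bonds change, through O1-C10 and C4-C10, and it stands next to O1, an end of the broken O1-C2 bond.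

The four reaction energies are computed at B3LYP-D3(BJ)/def2-SVP for the gas phase; reaction energies are ranked with their signs, the more negative being the lower, and not ranked at 1.0 kcal/mol or less apart; the four numbers rest on the structures optimised at B3LYP-D3(BJ)/def2-SVP, on which the harmonic frequencies are computed at the same level; one definition serves both members: right-hand side less left-hand side, taken between the separate, relaxed molecules of the two sides; each free energy is that of ideal gases at 1 atm and 298.15 K; both reactions split one molecule into two; the entropy gained with the new free motion enters only the free energy, with a minus sign. The 3-fluorophenyl member has a reaction energy of 26.5 kcal/mol in electronic energy, the propyl member one of 23.2 kcal/mol, so that the propyl member lies 3.3 kcal/mol lower. In free energy the 3-fluorophenyl member shows a reaction energy of 10.7 kcal/mol, the propyl member one of 7.8 kcal/mol, so that the propyl member lies 2.9 kcal/mol lower. On paper, the propyl member's reaction forwards and the 3-fluorophenyl member's backwards add up to an exchange, whose energy is the propyl member's reaction energy less the 3-fluorophenyl member's. The 3-fluorophenyl member's reaction energy shifts by -15.8 kcal/mol between electronic energy and free energy; the propyl member's shifts by -15.4 kcal/mol; that takes the difference from -3.3 kcal/mol to -2.9 kcal/mol: a change of 0.4 kcal/mol. From 235 reactions of this class 341 pairs were formed and counted: by size, reaction energies shift by 15.7 kcal/mol in the median and differences change by 0.3 kcal/mol; eight in ten differences change by no more than 0.6 kcal/mol; of 196 pairs with a lower member in electronic energy, that member is still the lower in free energy in 188, the other one in none, and the call is too close in 8; this pair was itself counted. In the case of one more pair from this class, no correction is applied: the difference in electronic energy is taken over in free energy, and eight times out of ten that misses by 0.6 kcal/mol or less; in 188 of the 196 ranked pairs the lower member stays the same; one reaction energy alone shifts by 15.7 kcal/mol in the median, at least double the 0.3 kcal/mol of a difference; agreement between the two settings is counted; the accuracy of the harmonic treatment is a separate matter. In this pair the difference changes by 0.4 kcal/mol, within the rule's 0.6 kcal/mol; and the propyl member keeps the lower reaction energy from electronic energy to free energy.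

How often such an estimate holds was counted on some computed cases of the class; for further cases it may hold less often.

B3LYP-D3(BJ)/def2-SVP puts the electronic reaction energies too high: on the same geometries ωB97M-V/def2-TZVP gives +16.7 kcal/mol for the 3-fluorophenyl member and +15.4 kcal/mol for the propyl member. In free energy, by the same corrections as above, they become +0.9 kcal/mol for the 3-fluorophenyl member and 0.0 kcal/mol for the propyl member, so there the two reaction energies are too close to rank.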